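A: Start with the drawn reaction, `C[C:9](C)=[N:2][C:5](C)=[C:3](O)O>>C[C:9]1(C)[N:2]=[C:5](C)[C:3]1(O)O`. C9 carries two methyl groups and is double-bonded to N2. C3 carries two hydroxyl groups and is double-bonded to C5. C5 sits between N2 and C3.

B: And what has to happen?

A: C3-C9 forms, which closes a ring of four atoms out of C9, N2, C5 and C3. C3-C5 drops to a single bond, C5-N2 rises to a double bond, and C9-N2 drops to a single bond.

B: Where is the one change?

A: On C5. One reactant is `C[C:9](C)=[N:2][C:5](C)=[C:3](O)O`, with a methyl group there, and the other is `C[C:9](C)=[N:2][CH:5]=[C:3](O)O`, with hydrogen. C5 is joined to C3, an end of the new bond, and takes no part in that bond itself.

B: What would one say from the structures alone?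

A: The forecaster reasoned that a group on this inner carbon would stay out of the twisting at the two ends. It thought that the group would act mainly on the double bond growing between N2 and C5. An alkyl group there should steady that carbon at the transition state, and the forecaster judged that the gain would be slight. The forecaster expected the methyl member to have the lower barrier, with only a narrow gap.

B: Conventions before any energy, please.

A: For everything that comes now, the level is ωB97M-V/def2-TZVP//B3LYP-D3(BJ)/def2-SVP in the gas phase and the energies are given in electronic energy, unless something else is named; a barrier is counted from the minimum at the reactant end of the path. On the ordering: the blind forecast that the methyl member would have the lower barrier holds: the barrier in electronic energy above the minimum at the reactant end of the path at ωB97M-V/def2-TZVP//B3LYP-D3(BJ)/def2-SVP in the gas phase for the methyl member, 43.3 kcal/mol, is lower than that for the hydrogen member, 46.0 kcal/mol.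

B: And the separation between the two?

A: In the calculation, the barrier in electronic energy above the minimum at the reactant end of the path at ωB97M-V/def2-TZVP//B3LYP-D3(BJ)/def2-SVP in the gas phase of the methyl member lies 2.7 kcal/mol below that of the hydrogen member. The blind forecast of 1.2 kcal/mol for the gap by which the methyl member would lie below the other, both barriers taken in electronic energy above the minimum at the reactant end of the path at ωB97M-V/def2-TZVP//B3LYP-D3(BJ)/def2-SVP in the gas phase, came out 1.5 kcal/mol too small, which counts as a hit.

B: Now the two saddle points. Where do they lie on the path?

A: By the computed geometries, the transition state is central in both members.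

B: What about the ends of the new bond?

A: A word on terms: by bond order is meant the Wiberg bond order in the IAO basis, by charge the IAO charge, at B3LYP-D3(BJ)/def2-SVP. With that settled, the two members are about the same in the charge on C3 and the charge on C9, all at the transition state.

B: Where does each step end?

A: At the azetine side, the reaction energy in electronic energy between the minima at the two ends of the path at ωB97M-V/def2-TZVP//B3LYP-D3(BJ)/def2-SVP in the gas phase for the hydrogen member, 7.4 kcal/mol, is higher than that for the methyl member, 2.1 kcal/mol.

B: Do we also have the barriers at the level of the geometries?

A: Yes. The optimised path shows a 43.4 kcal/mol barrier in electronic energy above the minimum at the reactant end of the path at B3LYP-D3(BJ)/def2-SVP in the gas phase for the methyl member. Its counterpart shows a 46.5 kcal/mol barrier in electronic energy above the minimum at the reactant end of the path at B3LYP-D3(BJ)/def2-SVP in the gas phase for the hydrogen member.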